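Which bonds have to be made and which broken in `Cc1cccc([C:9]#[N+:4][S-:5])c1.C[C:2]#[CH:3]>>Cc1cccc(-[c:9]2[n:4][s:5][cH:3][c:2]2C)c1`?

As drawn, from left to right, this step is a 1,3-dipolar cycloaddition of a nitrile sulfide to an alkyne.

C9-C2 and S5-C3 are the two new bonds on the product side. Two triple bonds are gone as triple bonds: C9-N4 and C2-C3 are drawn triple on the left and as ring bonds on the right.

What stands on the left? One molecule is `Cc1cccc([C:9]#[N+:4][S-:5])c1`, in which C9 is triply bonded to N4 and N4 is singly bonded to S5. The formal charges are plus on N4 and minus on S5. The other molecule is `C#CC`, a terminal alkyne of three carbons.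

What stands on the right? There is one molecule, `Cc1cccc(-[c:9]2[n:4][s:5][cH:3][c:2]2C)c1`, an isothiazole carrying no formal charge. Its five-membered ring runs from C9 through N4, S5, C3 and C2 back to C9.

What sits at the reacting atoms? C9 bears a benzene ring, and that ring has a methyl group meta to C9. C2 bears a methyl group and C3 a hydrogen. N4 and S5 bear no substituent. The carbon with the hydrogen is the one bonded to sulfur, and the carbon with the methyl group is the one bonded to C9.

Reaction energies are differences between the separate, relaxed molecules of the two sides; the geometries come from B3LYP-D3(BJ)/def2-SVP and stay the same at both levels; the comparison is of electronic energies in the gas phase.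

The reaction energy of this step is -76.4 kcal/mol at M06-2X/def2-TZVP, -83.1 kcal/mol at ωB97M-V/def2-TZVP; that is a shift of -6.7 kcal/mol.

Over 396 counted steps of this class, the median shift is -6.8 kcal/mol and eight of ten fall between -7.8 kcal/mol and -5.9 kcal/mol; this step, one of those counted, lies inside that span.

As to a further step of the class, its reaction energy at M06-2X/def2-TZVP less 6.8 kcal/mol stands for the one at ωB97M-V/def2-TZVP, allowing 1.0 kcal/mol (how far the span above reaches from its median); that margin is on the change of level alone.

This step by the rule: -76.4 kcal/mol less 6.8 kcal/mol comes to -83.2 kcal/mol; the value computed at ωB97M-V/def2-TZVP is -83.1 kcal/mol; the difference, 0.1 kcal/mol, is inside the margin.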